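`O=[S@:2](c1c(F)c(F)c(F)c(F)c1F)[O:5][CH2:6][CH:9]=[CH2:4]>>O=[S:2](c1c(F)c(F)c(F)c(F)c1F)([CH2:4][CH:9]=[CH2:6])=[O:5]`

`COc1cccc([S@@:2](=O)[O:5][CH2:6][CH:9]=[CH2:4])c1>>COc1cccc([S:2](=O)([CH2:4][CH:9]=[CH2:6])=[O:5])c1`

The two reactions shown share their class: either one, taken from left to right as drawn, is a [2,3] rearrangement of an allyl sulfinate to an allyl sulfone.

What stays the same in both reactions is the allyl chain and the sulfur-oxygen core that it is attached to. On the left-hand side of each stands an allyl sulfinate. S2 carries an aromatic ring, one oxygen drawn with a double bond, and O5 drawn with a single bond. O5 carries the three-carbon chain through C6, and that chain runs on to C9 and C4, with its double bond between C9 and C4. On the right-hand side of each stands an allyl sulfone. S2 now carries the same ring, two oxygens drawn with double bonds, one of them O5, and the chain, which is now attached through C4.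

The bond changes are the same for both members. C4-S2 is the new bond, and C6-O5 breaks. O5-S2 rises to a double bond, C9-C6 rises to a double bond, and C4-C9 drops to a single bond.

The one group that is changed is the aromatic ring on S2. The pentafluorophenyl member has fluorine on all five free ring carbons. The 3-methoxyphenyl member has one methoxy group, meta to the ring carbon bonded to S2. On both sides of each reaction, the ring is bonded directly to S2, an atom whose bonds change. The fluorine atoms and the methoxy group stand further off, on ring carbons.

Lower means more negative or less positive, and a lower member is named only where the two differ by more than 1.0 kcal/mol; the same structures, those optimised at B3LYP-D3(BJ)/def2-SVP, are used at both levels; neither the kind of energy nor the medium changes: each number is an electronic reaction energy in the gas phase; for both members the reaction energy is taken between the reactant and the product, each at its lowest located minimum, right-hand side less left-hand side.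

For the reaction energy at B3LYP-D3(BJ)/def2-SVP the calculation returns 5.6 kcal/mol for the pentafluorophenyl member and 1.4 kcal/mol for the 3-methoxyphenyl member; the two differ by 4.2 kcal/mol, with the 3-methoxyphenyl member the lower.

The pentafluorophenyl member's reaction energy at B3LYP-D3(BJ)/def2-TZVP amounts to -9.0 kcal/mol, the 3-methoxyphenyl member's to -12.3 kcal/mol; the difference comes to 3.3 kcal/mol, and the lower value belongs to the 3-methoxyphenyl member.

The 3-methoxyphenyl member's reaction energy less the pentafluorophenyl member's equals the energy of an exchange on paper, in which the 3-methoxyphenyl member's reaction runs forwards and the pentafluorophenyl member's backwards.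

The pentafluorophenyl member's reaction energy shifts by -14.6 kcal/mol between B3LYP-D3(BJ)/def2-SVP and B3LYP-D3(BJ)/def2-TZVP; the 3-methoxyphenyl member's shifts by -13.7 kcal/mol; with its sign, the difference is -4.2 kcal/mol before and -3.3 kcal/mol after the change, 0.9 kcal/mol apart.

For 98 counted pairs from 66 reactions of the class, the median shift of a reaction energy is 14.0 kcal/mol in size, the median change of a difference 0.4 kcal/mol; eight in ten differences change by 0.8 kcal/mol or less; a lower member is named at B3LYP-D3(BJ)/def2-SVP in 62 pairs; at B3LYP-D3(BJ)/def2-TZVP that member stays lower in 54, gives way in none, and the call is too close in 8; the pairs counted for the class include this pair.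

Looking ahead to the next pair of this class, take the difference as it stands at B3LYP-D3(BJ)/def2-SVP and use that value at B3LYP-D3(BJ)/def2-TZVP: eight pairs out of ten stay within 0.8 kcal/mol; in 54 of the 62 ranked pairs the lower member stays the same; one reaction energy alone shifts by 14.0 kcal/mol in the median, at least double the 0.4 kcal/mol of a difference; whether either level is right in itself, these counts do not say.

In this pair the difference changes by 0.9 kcal/mol, outside the rule's 0.8 kcal/mol; the 3-methoxyphenyl member stays the lower member, at B3LYP-D3(BJ)/def2-SVP and at B3LYP-D3(BJ)/def2-TZVP.

How often such an estimate holds was counted on some computed cases of the class; for further cases it may hold less often.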